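What barrier does this step have, and what do I allow for on a next step of its kind? Begin with the groups on the reacting atoms, as drawn. The first reactant, `CO[C:5]1=[CH:7][CH:6]=[CH:1]C1`, is a five-membered carbon ring whose two double bonds are C5-C7 and C6-C1. A methoxy group stands on C5, bound through its oxygen. C7, C6 and C1 each bear one hydrogen, and C5 and C1 are both joined to the ring's methylene carbon, the one ring atom that carries no label. The second reactant, `N#C[C:4]#[CH:8]`, is an alkyne: C4 and C8 share the triple bond, C4 bears a cyano group, and C8 bears one hydrogen. The product as drawn is `CO[C@@:5]12C[C@@H:1]([CH:6]=[CH:7]1)[C:4](C#N)=[CH:8]2`. The step drawn here, read from left to right, is a Diels-Alder reaction with an alkyne as the dienophile.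

Now take the bonds between the labelled atoms. Two bonds form, C5-C8 and C1-C4. The carbon with the methoxy group is joined to the alkyne carbon with the hydrogen, and C1 is joined to the alkyne carbon with the cyano group. C5-C7 drops to a single bond, and so does C6-C1. C7-C6 rises to a double bond. C8-C4 drops to a double bond. New in the product is the ring through C5, C8, C4, C1, C6 and C7, with the methylene carbon now bridging C5 and C1. C5 now bears the methoxy group and three carbon neighbours, and C1 bears its hydrogen and three carbon neighbours. C4 bears the cyano group, and C8 bears its hydrogen.

Gas phase, electronic energies, barriers from the separated molecules; the geometries come from B3LYP-D3(BJ)/def2-SVP. This step's barrier reads 11.2 kcal/mol at B3LYP-D3(BJ)/def2-SVP and 15.9 kcal/mol at ωB97M-V/def2-TZVP, a move by +4.7 kcal/mol. Eight of ten of the 78 steps of its class computed alike show a move between +3.9 kcal/mol and +7.8 kcal/mol, with a median of +5.5 kcal/mol: this step lies inside that span. The barrier at B3LYP-D3(BJ)/def2-SVP with the class's median added came within 2.3 kcal/mol of the barrier at ωB97M-V/def2-TZVP in eight of ten or more of these steps: allow for as much on a next step of the class. For this step the sum is 16.7 kcal/mol and the barrier at ωB97M-V/def2-TZVP 15.9 kcal/mol: 0.8 kcal/mol apart, within the allowance.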